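Begin at the reactant end of the path, where no bond has started to change. You have two molecules side by side: methanol, `CO`, and an aldehyde, `CC(C)(C=O)c1cccc(Cl)c1`. What do they become? With labels on the reacting atoms, the step runs `[CH3:8][OH:3].CC(C)(c1cccc(Cl)c1)[CH:5]=[O:2]>>[CH2:8]=[O:3].CC(C)(c1cccc(Cl)c1)[CH2:5][OH:2]`.

As drawn, from left to right, this step is an uncatalysed transfer of two hydrogens from an alcohol to a carbonyl group.

Take the alcohol. Its carbon is C8 and its oxygen is O3. You can count three hydrogens on C8, and the one that moves is named H8. O3 carries the hydroxyl hydrogen, H3. What else sits on these two atoms? Nothing: this alcohol has no carbon substituent at all, and the two unnamed hydrogens stay on C8 from one end of the path to the other.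

Now turn to the aldehyde. Which atoms react there? The carbonyl carbon C5 and the carbonyl oxygen O2. C5 carries one hydrogen of its own, and its remaining neighbour is a quaternary carbon. What does that neighbour bear? Two methyl groups and a benzene ring. That ring has six carbons, and it carries a chlorine in the meta position, counted from the quaternary carbon. You will notice that the carbon next to C5 has no hydrogen on it.

Follow the two named hydrogens. Where does H8 go? It passes from C8 to C5: H8-C5 forms and H8-C8 breaks. And H3? It passes from O3 to O2: H3-O2 forms and O3-H3 breaks. That gives you two bonds that form and two that break. Two further bonds change their order, between atoms that stay joined. C8-O3 rises to a double bond. C5-O2 drops to a single bond.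

What stands at the product end, then? Methanol has become formaldehyde, `[CH2:8]=[O:3]`. The aldehyde has become a primary alcohol, `CC(C)([CH2:5][OH:2])c1cccc(Cl)c1`, in which C5 bears two hydrogens, its own and the former H8, and O2 bears the former H3. The two methyl groups, the quaternary carbon and the chlorinated ring are the same at both ends. So each side of the step holds one alcohol and one aldehyde.

At B3LYP-D3(BJ)/def2-SVP in the gas phase: electronic energies, counted from the complex of the two partners; a bond's progress is the share made of its change in Wiberg bond order between the path's two ends. The barrier comes to 31.8 kcal/mol, the reaction energy to +7.9 kcal/mol. At the saddle point H8-C5 measures 1.34 Å (bond order 0.47), H3-O2 measures 1.18 Å (bond order 0.45), H8-C8 measures 1.35 Å (bond order 0.47) and O3-H3 measures 1.21 Å (bond order 0.42). The 40 steps of its class, computed alike, have a median of 51% for how far the four forming and breaking bonds have come at the saddle point, and eight of ten lie between 47% and 54%; here it is 51% on the mean: this step lies inside that span. Up to a reaction energy of +5.8 kcal/mol, their median, these steps make up the less uphill half, with saddle points at a median of 50%; the other half at 53%: in this class the bonds have come less far at the saddle points of the less uphill steps; this step is of the more uphill half. Its class beside two others computed alike, in the order of their median reaction energies; each gives that median and the median of how far the bonds have come at the saddle points: 85 steps of the kind a hydride shift from boron to carbon in the Lewis adduct of a borane and a carbonyl compound: -37.5 kcal/mol, 10%; 153 steps of the kind a hetero-Diels-Alder reaction of a heterodiene with an alkene: -28.7 kcal/mol, 36%; this step's own class, 40 steps: +5.8 kcal/mol, 51%. On a next step of this step's class allow for 4 points to either side of the class's median: eight of ten or more of its steps lie within that; less far the less uphill that next step is.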